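`C[C:3]1(O)N[C:5]1=O.O=[C:2]=[NH:7]`

The bonds at issue, C3-C2, N7-C5 and C3-C5, are read off the labelled reaction `C[C:3]1(O)N[C:5]1=O.O=[C:2]=[NH:7]>>C[C:3]1(O)N[C:5](=O)[NH:7][C:2]1=O`. In this step a carbon-carbon bond forms, a carbon-nitrogen bond forms, a carbon-carbon bond breaks and a carbon-nitrogen double bond becomes a single bond; the steps of its class, steps that start from two molecules, taken from a public data set and computed anew, all share this pattern of bonds between the same elements. In the steps of one class the same bonds change and the same ones share an atom; the members have at most 10 non-hydrogen atoms. One reactant, `C[C:3]1(O)N[C:5]1=O`, is an aziridinone, a three-membered lactam whose ring consists of C3, the carbonyl carbon C5 and a nitrogen bearing one hydrogen. C3 carries a methyl group and a hydroxyl group beside its two ring bonds. The other reactant, `[NH:7]=[C:2]=O`, is isocyanic acid: its central carbon C2 has one double bond to oxygen and one to N7, and N7 bears a single hydrogen. C3-C5 breaks, and the three-membered ring opens. C3-C2 forms at the carbon that bears the methyl and hydroxyl groups. N7-C5 forms at the lactam carbonyl carbon. N7-C2 drops to a single bond. The product `C[C:3]1(O)N[C:5](=O)[NH:7][C:2]1=O` is a hydantoin, with a new five-membered ring of C3, the former lactam nitrogen, C5, N7 and C2. In this ring C5 is a urea carbonyl carbon between two nitrogens, and C2 is an amide carbonyl carbon between N7 and C3. Gas phase, electronic energies, barriers from the separated molecules; the geometries come from B3LYP-D3(BJ)/def2-SVP. At B3LYP-D3(BJ)/def2-SVP this step's barrier is 43.4 kcal/mol, at ωB97M-V/def2-TZVP 46.2 kcal/mol: a move by +2.8 kcal/mol. The class's own record, 44 steps computed alike: a median move of +5.5 kcal/mol, eight of ten from +3.4 kcal/mol to +7.5 kcal/mol: this step lies under the lower end of that span. For a next step computed alike expect the barrier at ωB97M-V/def2-TZVP within 2.1 kcal/mol of its barrier at B3LYP-D3(BJ)/def2-SVP plus the class's median: of the steps counted, eight of ten or more bear that out. Taken as it is, this step's barrier at B3LYP-D3(BJ)/def2-SVP misses the one at ωB97M-V/def2-TZVP by 2.8 kcal/mol; adding the median gives 48.9 kcal/mol and leaves 2.7 kcal/mol: outside the allowance. This step is itself among the 44 steps counted.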